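Student: Which bonds change when these two molecules meet, and what does the barrier of the step come to?

Tutor: Look at what stands on the reacting atoms in the reaction as drawn: `[H]/[N:4]=[CH:6]\N.C[CH:7]([NH2:9])[CH2:3]N>>[H]/[N:9]=[CH:7]\C.N[CH:6]([NH2:4])[CH2:3]N`. The steps of one class all share one pattern of changing bonds between the same elements; in this step a carbon-carbon bond forms, a hydrogen-nitrogen bond forms, a carbon-carbon bond breaks, a hydrogen-nitrogen bond breaks, a carbon-nitrogen single bond becomes a double bond and a carbon-nitrogen double bond becomes a single bond; the members are steps that start from two molecules, taken from a public data set and computed anew. Of a structure only the changing bonds, and which of them have an atom in common, decide on membership; 10 non-hydrogen atoms is the largest member's size. One molecule has C6 double-bonded to N4; N4 carries a hydrogen, and C6 carries a hydrogen and an amino group. The other is a three-carbon chain: C7 carries a methyl group, a hydrogen and the amino nitrogen N9, which carries H9, and C7 is joined to C3, a methylene carbon with an amino group of its own. Across the two molecules, C3-C7 breaks and C6-C3 forms, and this hands C3 and its amino group from C7 to C6. H9-N9 breaks and N4-H9 forms. At the saddle point C3, C6, N4, H9, N9 and C7 form a ring of six atoms. C7-N9 rises to a double bond, and C7 now bears a methyl group and a hydrogen, N9 one hydrogen. C6-N4 drops to a single bond, and C6 now bears two amino groups, a hydrogen and C3.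

One level throughout, B3LYP-D3(BJ)/def2-SVP, gas phase, geometries and harmonic frequencies included; in this class two molecules meet at the saddle point; each barrier is taken from the separated molecules. At absolute zero the vibrations still hold energy, the zero-point energy; its change up to the saddle point corrects the electronic barrier. A correction of -1.4 kcal/mol leads from this step's barrier of 60.2 kcal/mol in electronic energy to 58.8 kcal/mol with zero-point energy. 91 steps counted for the class: a median correction of -1.6 kcal/mol, four in five between -3.0 kcal/mol and -0.1 kcal/mol; this step's correction lies inside that range. With only the electronic barrier of a further step in hand: take off 1.6 kcal/mol, keep 1.5 kcal/mol as margin; at least four of five counted steps lay inside. Here: 58.6 kcal/mol with the median correction, 58.8 kcal/mol by the calculation: 0.2 kcal/mol apart, inside the margin. This step's electronic barrier is better taken from ωB97M-V/def2-TZVP, which on the same geometries gives 71.9 kcal/mol.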